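The reaction as drawn is `C=C/[CH:4]=[N+:5](/C)[O-:2].C1C[CH:1]=[CH:7]1>>C=C[C@H:4]1[N:5](C)[O:2][C@@H:1]2CC[C@H:7]12`. On the open-chain partner, C4 carries a vinyl group and one hydrogen, while N5 carries a methyl group and is bonded to O2. N5 bears a positive formal charge and O2 a negative one. On the other partner, C1 and C7 are the double-bonded carbons of a four-membered ring, and each is joined to a methylene group. The step drawn here, read from left to right, is a 1,3-dipolar cycloaddition of a nitrone to an alkene. Two bonds form, C4-C7 and O2-C1, and a five-membered ring closes, fused to the four-membered one. C4-N5 and C7-C1 each drop to a single bond. The saddle point discussed here is the endo one.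

The forecaster reasoned that the vinyl group would give up part of its conjugation on the way to a tetrahedral C4, and that this would raise the barrier. It thought that an alkene without activating groups should bring no strong electronic bias. The forecaster mistakenly took the alkene carbons, which in cyclobutene are planar, to be pyramidalized, and argued that this should lower the barrier. For the reaction energy, the forecaster reasoned that turning two pi bonds into two sigma bonds would make the step strongly downhill. It expected the change of the ring double bond to a single bond to help further. It also expected the new fused system and the lost vinyl conjugation to offset part of that help.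

What follows is electronic energy at ωB97M-V/def2-TZVP on geometries from B3LYP-D3(BJ)/def2-SVP in the gas phase, with each barrier counted from the separated molecules, wherever nothing else is named. The step then has a barrier of 17.3 kcal/mol above the separated molecules, in electronic energy at ωB97M-V/def2-TZVP//B3LYP-D3(BJ)/def2-SVP in the gas phase. The blind forecast of 15.0 kcal/mol for the barrier in electronic energy above the separated molecules at ωB97M-V/def2-TZVP//B3LYP-D3(BJ)/def2-SVP in the gas phase lies 2.3 kcal/mol under the calculated value.

That figure depends on its starting point. The separated molecules offer one zero, and the complex of the two partners offers another. The same saddle point shows a barrier of 21.1 kcal/mol above the complex of the two partners, in electronic energy at ωB97M-V/def2-TZVP//B3LYP-D3(BJ)/def2-SVP in the gas phase. Counted from the complex of the two partners the barrier in electronic energy at B3LYP-D3(BJ)/def2-SVP in the gas phase is 5.5 kcal/mol higher than counted from the separated molecules. Keep basis-set superposition in mind: with a double-zeta basis, partners that sit close use each other's basis functions, so the complex and the saddle point both come out a few kcal/mol too low relative to the separated molecules.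

The next variable is the level of theory, with the structures left untouched. One set of structures, the saddle point and the minima on both sides as optimised at B3LYP-D3(BJ)/def2-SVP, gives a barrier in electronic energy above the separated molecules in the gas phase of 13.2 kcal/mol at B3LYP-D3(BJ)/def2-SVP, 18.4 kcal/mol at B3LYP-D3(BJ)/def2-TZVP, 17.5 kcal/mol at ωB97X-D/6-311+G(d,p), 14.4 kcal/mol at ωB97X-D/def2-SVP and 17.3 kcal/mol at ωB97M-V/def2-TZVP. Level by level, set against B3LYP-D3(BJ)/def2-SVP, B3LYP-D3(BJ)/def2-TZVP//B3LYP-D3(BJ)/def2-SVP raises the barrier, counted from the separated molecules, by 5.2 kcal/mol; both barriers are in electronic energy in the gas phase. Next, set against B3LYP-D3(BJ)/def2-SVP, ωB97X-D/def2-SVP//B3LYP-D3(BJ)/def2-SVP raises the barrier, counted from the separated molecules, by 1.2 kcal/mol; both barriers are in electronic energy in the gas phase. The remaining comparison is this: set against B3LYP-D3(BJ)/def2-SVP, ωB97X-D/6-311+G(d,p)//B3LYP-D3(BJ)/def2-SVP raises the barrier, counted from the separated molecules, by 4.3 kcal/mol; both barriers are in electronic energy in the gas phase.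

Replacing the medium is the last variation. At B3LYP-D3(BJ)/def2-SVP, in electronic energy, a conductor-like polarizable continuum model of toluene in place of the gas phase raises the barrier, counted from the separated molecules, by 1.6 kcal/mol, and at B3LYP-D3(BJ)/def2-SVP, in electronic energy, the SMD (solvation model based on density) continuum model of toluene in place of the gas phase raises the barrier, counted from the separated molecules, by 2.5 kcal/mol. At B3LYP-D3(BJ)/def2-SVP, in electronic energy, a conductor-like polarizable continuum model of acetonitrile in place of the gas phase raises the barrier, counted from the separated molecules, by 2.9 kcal/mol, and at B3LYP-D3(BJ)/def2-SVP, in electronic energy, the SMD (solvation model based on density) continuum model of acetonitrile in place of the gas phase raises the barrier, counted from the separated molecules, by 3.1 kcal/mol.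

The step leads on to `C=C[C@@H]1[C@H]2CC[C@H]2ON1C`. The path ends with a -29.4 kcal/mol reaction energy between the minima at the two ends of the path, in electronic energy at ωB97M-V/def2-TZVP//B3LYP-D3(BJ)/def2-SVP in the gas phase. The same path shows a -22.2 kcal/mol reaction energy between the minima at the two ends of the path, in electronic energy at B3LYP-D3(BJ)/def2-SVP in the gas phase. The step also has a -36.1 kcal/mol reaction energy between the separate, relaxed molecules of the two sides, in electronic energy at ωB97M-V/def2-TZVP//B3LYP-D3(BJ)/def2-SVP in the gas phase. The blind forecast of -36.0 kcal/mol for the reaction energy in electronic energy between the separate, relaxed molecules of the two sides at ωB97M-V/def2-TZVP//B3LYP-D3(BJ)/def2-SVP in the gas phase lies 0.1 kcal/mol over the calculated value and counts as a hit.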